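The bonds to be made and broken in `CCC(=O)[C:9](COC/[CH:1]=[CH:7]/[CH:4]=[CH2:8])=[CH2:5]>>CCC(=O)[C@@:9]12COC[C@H:1]1[CH:7]=[CH:4][CH2:8][CH2:5]2` are these: C8-C5 and C1-C9 are new, and C8-C4, C7-C1 and C5-C9 are double on the left and single on the right. As drawn, from left to right, this step is an intramolecular Diels-Alder reaction.

The starting material is one open chain with an ether oxygen in its middle. On one side of that oxygen, a methylene group leads to C1. C1 is double-bonded to C7, and that double bond is drawn trans. C7 is singly bonded to C4, and C4 is double-bonded to the methylene end C8. C1, C7 and C4 each bear one hydrogen, and C8 bears two. On the other side of the oxygen, a second methylene group leads to C9, which is double-bonded to the methylene end C5. C9 also carries the ketone carbonyl, and an ethyl group sits on the far side of that carbonyl. C5 bears two hydrogens and nothing else.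

The ends of the diene, C1 and C8, reach the two carbons of the alkene. C8-C5 forms between the two methylene ends, and C1-C9 forms between the two carbons that carry the tether. C8-C4 drops to a single bond, C7-C1 drops to a single bond, and C5-C9 drops to a single bond, while C4-C7 rises to a double bond. The ketone and its ethyl group stay as drawn.

The product has two new rings sharing the C1-C9 bond: a six-membered carbocycle of C9, C1, C7, C4, C8 and C5, and a five-membered ring holding C1, C9, both methylene groups and the oxygen. C9 is now a quaternary carbon bearing the ketone, C1 bears one hydrogen, and both are drawn as stereocentres.

The geometries come from B3LYP-D3(BJ)/def2-SVP; the barriers, electronic energies in the gas phase, count from the reactant at its lowest located minimum. +2.9 kcal/mol: by so much this step's barrier moves from B3LYP-D3(BJ)/def2-SVP, 18.9 kcal/mol, to B3LYP-D3(BJ)/def2-TZVP, 21.8 kcal/mol. The class's own record, 329 steps computed alike: a median move of +2.9 kcal/mol, eight of ten from +1.6 kcal/mol to +4.2 kcal/mol: this step lies inside that span. The barrier at B3LYP-D3(BJ)/def2-SVP with the class's median added came within 1.3 kcal/mol of the barrier at B3LYP-D3(BJ)/def2-TZVP in eight of ten or more of these steps: allow for as much on a next step of the class. Held against this step: the sum, 21.8 kcal/mol, lies 0.0 kcal/mol from the barrier at B3LYP-D3(BJ)/def2-TZVP, 21.8 kcal/mol: inside the allowance.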